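In `c1cc([S@@:7]([S:3][CH3:6])=[O:4])ccn1>>[CH2:6]=[S:3].c1cc([S:7][OH:4])ccn1` one bond has to be made, H6-O4, and two have to be broken, H6-C6 and S3-S7. As drawn, from left to right, this step is a syn elimination of a thiosulfinate over five centres, giving a thiocarbonyl compound and a sulfenic acid. The reactant `[CH3:6][S:3][S@@:7](=[O:4])c1ccncc1` is a pyridine whose sulfur substituent stands para to the ring nitrogen. That ring carbon carries S7, the stereogenic sulfur of the thiosulfinate, drawn with a defined configuration. S7 bears three substituents: the ring carbon, O4 through a double bond, and S3. S3 is joined to S7 and to the methyl carbon C6, and C6 carries three hydrogens, among them H6. The five centres are linked in the drawn chain O4, S7, S3, C6, H6. In the thioformaldehyde `[CH2:6]=[S:3]`, C6-S3 rises to a double bond and C6 bears two hydrogens. In the sulfenic acid `[OH:4][S:7]c1ccncc1`, O4 bears the former H6 and is singly bonded to S7, and S7 has two neighbours, the ring carbon and O4, and is no longer stereogenic. Geometries from B3LYP-D3(BJ)/def2-SVP; on them electronic energies in the gas phase, barriers from the reactant at its lowest located minimum. +11.7 kcal/mol: by so much this step's barrier moves from B3LYP-D3(BJ)/def2-SVP, 17.7 kcal/mol, to ωB97M-V/def2-TZVP, 29.4 kcal/mol. The median move among 96 steps of its class computed alike is +10.6 kcal/mol; eight of ten moves range from +9.5 kcal/mol to +11.8 kcal/mol: this step lies inside that span. For a next step computed alike expect the barrier at ωB97M-V/def2-TZVP within 1.2 kcal/mol of its barrier at B3LYP-D3(BJ)/def2-SVP plus the class's median: of the steps counted, eight of ten or more bear that out. Before anything is added, this step's two barriers stand 11.7 kcal/mol apart; with the median added the sum reads 28.3 kcal/mol and misses by 1.1 kcal/mol: within the allowance. This step is itself among the 96 steps counted.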